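Which bonds have to be made and broken in `COC(=O)[C:9]1=[CH:6][C@H:1]2[CH2:11][CH2:10][C@@H:4]1[C:7](C#N)=[C:2]2C#N>>COC(=O)[c:9]1[cH:6][cH:1][c:2](C#N)[c:7](C#N)[cH:4]1.[CH2:11]=[CH2:10]`? The step drawn here, read from left to right, is a retro-Diels-Alder loss of an alkene from a bicyclooctadiene to an arene. C1-C11 breaks and C4-C10 breaks. Is there a bond to make? Every pair of atoms joined on the right is already joined on the left, so the list of new bonds is empty, and the remaining changes are changes of bond order.

What do you have on the left? One bicyclic molecule with two bridgehead carbons, C1 and C4, each bearing one hydrogen and each drawn as a stereocentre. Three bridges of two carbons link them. One bridge is C11 and C10, two methylene carbons joined by a single bond. Another is C6 and C9, joined by a double bond: C6 bears one hydrogen and C9 bears the methyl ester group. The remaining bridge is C2 and C7, also joined by a double bond, and each of these two carbons bears a cyano group.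

Which end of each bridge goes with which bridgehead? C1 is bonded to C11, C6 and C2, and C4 is bonded to C10, C9 and C7.

And on the right? You now have two molecules. The methylene bridge stands alone as the alkene: C10-C11 rises to a double bond, and C10 and C11 keep two hydrogens each.

What happens in the ring that remains? C1-C6, C1-C2, C9-C4 and C4-C7 gain double-bond character, while C6-C9 and C7-C2 give up double-bond character. No bond inside the ester group or the two cyano groups changes.

What is new in the larger product? A benzene ring of six carbons, with the stereocentres gone: C1 and C4 are now ring carbons bearing one hydrogen each, and C4 stands between the ester-bearing C9 and the cyano-bearing C7.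

Counted from the reactant at its lowest located minimum; in this class one molecule passes through the saddle point; all at B3LYP-D3(BJ)/def2-SVP, geometries and harmonic frequencies too, as an ideal gas at 298.15 K and 1 atm. From electronic to Gibbs free energy a barrier adds three changes: zero-point energy, thermal enthalpy, and entropy times minus the temperature. 30.4 kcal/mol in electronic energy, 27.2 kcal/mol in free energy: a correction of -3.2 kcal/mol. The entropy term alone comes to -0.6 kcal/mol: a single molecule keeps its translation and nearly all its rotation on the way to the saddle point. 113 reactions of the class are counted: their median correction is -3.0 kcal/mol, and four of five run from -3.4 kcal/mol to -2.7 kcal/mol; here it lies inside that range. Among these reactions a correction of -3.0 kcal/mol brought the electronic barrier to the one in free energy, within a margin of 0.4 kcal/mol, in at least four cases in five. 30.4 kcal/mol less 3.0 kcal/mol leaves 27.4 kcal/mol; computed: 27.2 kcal/mol; the gap, 0.2 kcal/mol, lies inside the margin.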